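`[H]/N=[CH:1]/[N:2](N)[C:4](=C)[NH:5]C`

C1 carries one hydrogen and a double bond to an imine nitrogen with its own hydrogen, N2 next to it carries an amino group, C4 carries a methylene end through a carbon-carbon double bond, and N5 carries a hydrogen and a methyl group: `[H]/N=[CH:1]/[N:2](N)[C:4](=C)[NH:5]C>>[H]/N=[CH:1]/[NH:5]C.C=[C:4]=[N:2]N`. The class of this step gathers steps that start from one molecule, drawn from a public data set and recomputed alike, in each of which, as here, a carbon-nitrogen bond forms, two carbon-nitrogen bonds break and a carbon-nitrogen single bond becomes a double bond. For the class it counts which bonds change and which of them share an atom, nothing else in the molecule; no member has more than 10 non-hydrogen atoms. Start with the connectivity of the single reactant, which is open-chain. N2 has three neighbours, C1, C4 and the amino nitrogen, and it links the imine carbon to the alkene carbon. N5 is bonded to C4 and has no bond to C1 in the reactant. Between reactant and products, N5-C1 forms, N2-C1 breaks, N5-C4 breaks, and N2-C4 rises to a double bond. At the saddle point C1, N2, C4 and N5 are a ring of four reacting atoms. Two molecules come out. In `[H]/N=[CH:1]/[NH:5]C` the new bond puts N5 on C1, in the place N2 held, and the methylamino group now stands on the imine carbon. In `C=[C:4]=[N:2]N` C4 bears two double bonds, one to its methylene carbon and one to N2, and N2 has the amino nitrogen and C4 as its only neighbours. On geometries from B3LYP-D3(BJ)/def2-SVP throughout: electronic energies in the gas phase, with barriers from the minimum at the reactant end of the path. This step's barrier reads 80.2 kcal/mol at B3LYP/def2-SVP and 79.5 kcal/mol at B3LYP-D3(BJ)/def2-SVP, a move by -0.7 kcal/mol. The 162 steps of its class computed alike show -0.7 kcal/mol in the median for that change, eight of ten between -1.6 kcal/mol and +0.2 kcal/mol: this step lies inside that span. The class's median move, -0.7 kcal/mol, is smaller than the allowance, so it is the allowance that counts; for a next step computed alike expect the barrier at B3LYP-D3(BJ)/def2-SVP within 0.9 kcal/mol of its barrier at B3LYP/def2-SVP plus the class's median: of the steps counted, eight of ten or more bear that out. Taken as it is, this step's barrier at B3LYP/def2-SVP misses the one at B3LYP-D3(BJ)/def2-SVP by 0.7 kcal/mol; the class's median added gives a sum of 79.5 kcal/mol, 0.0 kcal/mol away: within the allowance. This step belongs to the 162 steps counted.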